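Let us put the step on the board: `[CH3:3][OH:6].Fc1cccc(C[CH:2]=[O:1])c1>>[CH2:3]=[O:6].Fc1cccc(C[CH2:2][OH:1])c1`. On the left, C3 carries the hydroxyl oxygen O6, with H6 on that oxygen and H3 on C3 itself; apart from O6, only hydrogens sit on C3. Its partner has a carbonyl group made of C2 and O1. C2 carries one hydrogen and a methylene group, and that methylene leads to a benzene ring with a fluorine meta to the chain. The ring sits one atom away from C2, and the ring and the fluorine carry no bond that changes in the drawing.

Now we read across the arrow. On the right, the former H3 sits on C2 and the former H6 sits on O1. So H3-C2 forms and H6-O1 forms, while H3-C3 breaks and O6-H6 breaks. In the drawing, C3-O6 rises to a double bond and C2-O1 drops to a single bond. The step drawn here, read from left to right, is an uncatalysed transfer of two hydrogens from an alcohol to a carbonyl group.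

That leaves us with questions on the board. Do H3 and H6 travel in the same moment, or does one of them set out ahead of the other? How high is the saddle point between the two sides? And how much does that height depend on the level we ask?

The saddle point and the minima on both sides come from optimisation at B3LYP-D3(BJ)/def2-SVP, and every other level here is a single point on those structures. Before we write any energy: what follows is electronic energy at B3LYP-D3(BJ)/def2-SVP in the gas phase wherever nothing else is named, with each barrier counted from the separated molecules.

We begin at the level of the optimisation, where the calculation gives a barrier of 21.0 kcal/mol in electronic energy above the separated molecules at B3LYP-D3(BJ)/def2-SVP in the gas phase. Under it we write a reaction energy in electronic energy between the separate, relaxed molecules of the two sides at B3LYP-D3(BJ)/def2-SVP in the gas phase that comes to 2.5 kcal/mol.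

What stands beside these entries when we take the same structures to the next level? The next column opens with a barrier of 22.4 kcal/mol in electronic energy above the separated molecules at PBE0-D3(BJ)/def2-TZVP//B3LYP-D3(BJ)/def2-SVP in the gas phase. Below that entry goes a reaction energy in electronic energy between the separate, relaxed molecules of the two sides at PBE0-D3(BJ)/def2-TZVP//B3LYP-D3(BJ)/def2-SVP in the gas phase that comes to 3.9 kcal/mol. Set against B3LYP-D3(BJ)/def2-SVP, PBE0-D3(BJ)/def2-TZVP//B3LYP-D3(BJ)/def2-SVP raises the barrier, counted from the separated molecules, by 1.4 kcal/mol, both in electronic energy in the gas phase.

One column remains on the board, and we fill it the same way. At its head we write a barrier of 29.7 kcal/mol in electronic energy above the separated molecules at ωB97M-V/def2-TZVP//B3LYP-D3(BJ)/def2-SVP in the gas phase. Its second entry is a reaction energy in electronic energy between the separate, relaxed molecules of the two sides at ωB97M-V/def2-TZVP//B3LYP-D3(BJ)/def2-SVP in the gas phase that comes to 3.1 kcal/mol. Set against B3LYP-D3(BJ)/def2-SVP, ωB97M-V/def2-TZVP//B3LYP-D3(BJ)/def2-SVP raises the barrier, counted from the separated molecules, by 8.7 kcal/mol, both in electronic energy in the gas phase.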